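Read the two reactants as drawn. The nucleophile `CC(C)(C)[O-:3]` carries its negative charge on O3, which sits on a carbon bearing three methyl groups. The epoxide `CC1(C)[CH2:2][O:9]1` is a three-membered ring in which C2 is a methylene carbon, while the other ring carbon holds two methyl groups and is also bonded to O9. In the step O3-C2 forms and C2-O9 breaks, so the charge ends on O9 in `CC(C)([O-])COC(C)(C)C`.

The forecaster reasoned that attack at the methylene carbon would be the open approach. It reasoned that the size of the tertiary alkoxide should push the barrier above that of a small alkoxide. The forecaster thought that opening the small ring would release energy, and it expected the swap of one tertiary alkoxide for another to change the balance only slightly. It also expected the polar medium to stabilise the starting anion against the transition state.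

Now to the energies and their convention: barriers are counted from the separated molecules; the geometries were optimised in that medium too; unless something else is named they are given in electronic energy, in a conductor-like polarizable continuum model of methanol, at ωB97M-V/def2-TZVP//B3LYP-D3(BJ)/ma-def2-SVP (with p functions on hydrogen). For the saddle point the calculation gives a 12.3 kcal/mol barrier in electronic energy above the separated molecules at ωB97M-V/def2-TZVP//B3LYP-D3(BJ)/ma-def2-SVP (with p functions on hydrogen) in a conductor-like polarizable continuum model of methanol. The blind forecast of 19.0 kcal/mol for the barrier in electronic energy above the separated molecules at ωB97M-V/def2-TZVP//B3LYP-D3(BJ)/ma-def2-SVP (with p functions on hydrogen) in a conductor-like polarizable continuum model of methanol came out 6.7 kcal/mol too high. On the energy of the whole step, the blind forecast of -21.0 kcal/mol for the reaction energy in electronic energy between the separate, relaxed molecules of the two sides at ωB97M-V/def2-TZVP//B3LYP-D3(BJ)/ma-def2-SVP (with p functions on hydrogen) in a conductor-like polarizable continuum model of methanol came out 4.5 kcal/mol too high.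

That one saddle point can be quoted in other kinds of energy. With vibrations counted at their lowest level, going from electronic energy to electronic energy with zero-point energy at B3LYP-D3(BJ)/ma-def2-SVP (with p functions on hydrogen) in a conductor-like polarizable continuum model of methanol moves the barrier, counted from the separated molecules, by 0.2 kcal/mol, which counts as about the same. The enthalpy of activation is the heat content of the transition state minus that of the reactants, thermal energy included. Here going from electronic energy to enthalpy at B3LYP-D3(BJ)/ma-def2-SVP (with p functions on hydrogen) in a conductor-like polarizable continuum model of methanol moves the barrier, counted from the separated molecules, by 0.3 kcal/mol, which counts as about the same. The next kind is the free energy, where the result is a 23.0 kcal/mol barrier in free energy (harmonic, 1 atm) above the separated molecules at ωB97M-V/def2-TZVP//B3LYP-D3(BJ)/ma-def2-SVP (with p functions on hydrogen) in a conductor-like polarizable continuum model of methanol. Treating the soft vibrations differently leads to a 24.0 kcal/mol barrier in free energy (low modes after Grimme, 1 atm) above the separated molecules at ωB97M-V/def2-TZVP//B3LYP-D3(BJ)/ma-def2-SVP (with p functions on hydrogen) in a conductor-like polarizable continuum model of methanol. Changing the standard state as well leaves a 22.1 kcal/mol barrier in free energy (low modes after Grimme, 1 M) above the separated molecules at ωB97M-V/def2-TZVP//B3LYP-D3(BJ)/ma-def2-SVP (with p functions on hydrogen) in a conductor-like polarizable continuum model of methanol.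

Next, the same geometries with other methods: the barrier in electronic energy above the separated molecules in a conductor-like polarizable continuum model of methanol, always with the saddle point and the minima on both sides as optimised at B3LYP-D3(BJ)/ma-def2-SVP (with p functions on hydrogen), comes to 12.0 kcal/mol at B3LYP-D3(BJ)/ma-def2-SVP (with p functions on hydrogen), 15.7 kcal/mol at M06-2X/def2-TZVP, 12.5 kcal/mol at PBE0-D3(BJ)/def2-TZVP, 13.4 kcal/mol at ωB97X-D/def2-TZVP and 12.3 kcal/mol at ωB97M-V/def2-TZVP. The surroundings come at the end. For the alcohol medium, going from the gas phase to a conductor-like polarizable continuum model of methanol at B3LYP-D3(BJ)/ma-def2-SVP (with p functions on hydrogen), both on the geometries optimised in a conductor-like polarizable continuum model of methanol, in electronic energy, raises the barrier, counted from the separated molecules, by 15.8 kcal/mol. For the chlorinated one, going from the gas phase to a conductor-like polarizable continuum model of dichloromethane at B3LYP-D3(BJ)/ma-def2-SVP (with p functions on hydrogen), both on the geometries optimised in a conductor-like polarizable continuum model of methanol, in electronic energy, raises the barrier, counted from the separated molecules, by 14.3 kcal/mol.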